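A: Start with what is drawn. In `[H]/N=[C:2](C#N)\[CH:9]=[N:3]\C=C` the carbon C2 carries a cyano group, is doubly bonded to an imine nitrogen that holds a hydrogen, and is singly bonded to C9. C9 holds one hydrogen and is doubly bonded to N3. N3 in turn carries a vinyl group.

B: And the product?

A: `[H]/N=[C:2](C#N)\[N+:3](C=C)=[C-:9]\[H]`. C2 keeps its cyano group and its imine nitrogen, but its third neighbour is now N3. C9 has only N3 and its hydrogen as neighbours, and it is drawn with a negative formal charge, N3 with a positive one.

B: So C2 moves from one end of the carbon-nitrogen double bond to the other. C2-N3 forms and C2-C9 breaks, in the same step. The vinyl group stays on N3 throughout.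

A: Yes. Neutral reactant, charges drawn apart in the product, and no atom added or removed. Whole reaction: `[H]/N=[C:2](C#N)\[CH:9]=[N:3]\C=C>>[H]/N=[C:2](C#N)\[N+:3](C=C)=[C-:9]\[H]`.

B: Then the questions. How high is the saddle point above the reactant minimum? What does the product cost? And how does the number depend on the level named beside it?

A: The convention comes before any energy: the level is B3LYP-D3(BJ)/def2-SVP in the gas phase and the energies are given in electronic energy, unless something else is named; a barrier is counted from the minimum at the reactant end of the path. The saddle point and the minima on both sides were optimised there; every other level is a single point on those geometries.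

B: The geometry's own level, then.

A: For the migration of C2 the calculation finds a 76.4 kcal/mol barrier in electronic energy above the minimum at the reactant end of the path at B3LYP-D3(BJ)/def2-SVP in the gas phase. The product end comes with a 50.3 kcal/mol reaction energy in electronic energy between the minima at the two ends of the path at B3LYP-D3(BJ)/def2-SVP in the gas phase.

B: Next, what happens with the dispersion term left out of the name and the basis set kept?

A: That single point yields a 77.2 kcal/mol barrier in electronic energy above the minimum at the reactant end of the path at B3LYP/def2-SVP//B3LYP-D3(BJ)/def2-SVP in the gas phase. Against the starting level, going from B3LYP-D3(BJ)/def2-SVP to B3LYP/def2-SVP//B3LYP-D3(BJ)/def2-SVP, in electronic energy in the gas phase, moves the barrier, counted from the minimum at the reactant end of the path, by 0.8 kcal/mol, which counts as about the same. For the two minima it has a 52.0 kcal/mol reaction energy in electronic energy between the minima at the two ends of the path at B3LYP/def2-SVP//B3LYP-D3(BJ)/def2-SVP in the gas phase.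

B: Then the two levels with the other basis set.

A: One of them shows a 74.6 kcal/mol barrier in electronic energy above the minimum at the reactant end of the path at M06-2X/def2-TZVP//B3LYP-D3(BJ)/def2-SVP in the gas phase. As for the shift, going from B3LYP-D3(BJ)/def2-SVP to M06-2X/def2-TZVP//B3LYP-D3(BJ)/def2-SVP, in electronic energy in the gas phase, lowers the barrier, counted from the minimum at the reactant end of the path, by 1.9 kcal/mol. Its value for the product end is a 47.9 kcal/mol reaction energy in electronic energy between the minima at the two ends of the path at M06-2X/def2-TZVP//B3LYP-D3(BJ)/def2-SVP in the gas phase.

B: And the remaining one?

A: There the step has a 75.3 kcal/mol barrier in electronic energy above the minimum at the reactant end of the path at ωB97M-V/def2-TZVP//B3LYP-D3(BJ)/def2-SVP in the gas phase, and between the ends a 47.1 kcal/mol reaction energy in electronic energy between the minima at the two ends of the path at ωB97M-V/def2-TZVP//B3LYP-D3(BJ)/def2-SVP in the gas phase.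

B: What is its shift against the geometry's own level?

A: Here going from B3LYP-D3(BJ)/def2-SVP to ωB97M-V/def2-TZVP//B3LYP-D3(BJ)/def2-SVP, in electronic energy in the gas phase, lowers the barrier, counted from the minimum at the reactant end of the path, by 1.1 kcal/mol.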